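Look first at what sits on the reacting atoms in `CC(C)(C)/[CH:8]=[CH:1]/[CH2:9][B:6]1OCCO1>>CC(C)(C)[C@H:8]([CH:1]=[CH2:9])[B:6]1OCCO1`. Boron B6 carries two ring oxygens and, on the left, is bonded to the methylene carbon C9. C9 is joined to C1, C1 is joined by a double bond to C8, and C8 bears the tert-butyl group. What has to change? The B6-C8 bond forms and the B6-C9 bond breaks, while C1-C8 drops to a single bond and C9-C1 rises to a double bond. As drawn, from left to right, this step is a 1,3-borotropic shift of an allylboron compound.

Before any number, what would you expect from these structures? The forecaster reasoned that the two oxygens would donate lone-pair density into the empty p orbital of boron. It expected this donation to hamper boron's grip on the alkene in a bridging transition structure. The forecaster thought the tert-butyl group on C8 would add to the cost as boron approached. Now the two ends of the step. The forecaster reasoned that swapping an internal alkene for a terminal one would cost energy. It mistakenly expected the move of boron from a primary to a secondary carbon to pay some of that back, though boron generally prefers the less substituted carbon. It thought the tert-butyl group beside the boron ring would cost energy as well. It concluded that the product should lie above the reactant.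

So how high is the climb? Barriers are counted from the reactant at its lowest located minimum; unless something else is named they are given in electronic energy, in the gas phase, at ωB97M-V/def2-TZVP//B3LYP-D3(BJ)/def2-SVP. The calculation finds a 40.2 kcal/mol barrier in electronic energy above the reactant at its lowest located minimum at ωB97M-V/def2-TZVP//B3LYP-D3(BJ)/def2-SVP in the gas phase. The blind forecast of 35.0 kcal/mol for the barrier in electronic energy above the reactant at its lowest located minimum at ωB97M-V/def2-TZVP//B3LYP-D3(BJ)/def2-SVP in the gas phase lies 5.2 kcal/mol under the calculated value.

Is that the only number you can quote for this saddle point? Bring in the vibrations, and the first stop is a 39.3 kcal/mol barrier in electronic energy with zero-point energy above the reactant at its lowest located minimum at ωB97M-V/def2-TZVP//B3LYP-D3(BJ)/def2-SVP in the gas phase. Next comes a 38.5 kcal/mol barrier in enthalpy above the reactant at its lowest located minimum at ωB97M-V/def2-TZVP//B3LYP-D3(BJ)/def2-SVP in the gas phase. One stop on, you reach a 42.7 kcal/mol barrier in free energy (harmonic, 1 atm) above the reactant at its lowest located minimum at ωB97M-V/def2-TZVP//B3LYP-D3(BJ)/def2-SVP in the gas phase. Handling the low modes differently gives a 41.0 kcal/mol barrier in free energy (low modes after Grimme, 1 atm) above the reactant at its lowest located minimum at ωB97M-V/def2-TZVP//B3LYP-D3(BJ)/def2-SVP in the gas phase.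

What is a standard state? For dissolved species it is the fixed concentration at which the free energy of each species is quoted. With that choice you get a 42.7 kcal/mol barrier in free energy (harmonic, 1 M) above the reactant at its lowest located minimum at ωB97M-V/def2-TZVP//B3LYP-D3(BJ)/def2-SVP in the gas phase. Its partner is a 41.0 kcal/mol barrier in free energy (low modes after Grimme, 1 M) above the reactant at its lowest located minimum at ωB97M-V/def2-TZVP//B3LYP-D3(BJ)/def2-SVP in the gas phase.

Now keep the geometries and change the method. With the saddle point and the minima on both sides kept as optimised at B3LYP-D3(BJ)/def2-SVP, the barrier in electronic energy above the reactant at its lowest located minimum in the gas phase comes to 41.4 kcal/mol at B3LYP-D3(BJ)/def2-SVP, 45.6 kcal/mol at B3LYP/6-31G(d), 37.2 kcal/mol at M06-2X/6-31G(d), 40.9 kcal/mol at ωB97X-D/def2-TZVP and 40.2 kcal/mol at ωB97M-V/def2-TZVP. Take the moves one at a time. Set against B3LYP-D3(BJ)/def2-SVP, B3LYP/6-31G(d)//B3LYP-D3(BJ)/def2-SVP raises the barrier, counted from the reactant at its lowest located minimum, by 4.2 kcal/mol, both in electronic energy in the gas phase. Then, set against B3LYP-D3(BJ)/def2-SVP, M06-2X/6-31G(d)//B3LYP-D3(BJ)/def2-SVP lowers the barrier, counted from the reactant at its lowest located minimum, by 4.2 kcal/mol, both in electronic energy in the gas phase. Finally, set against B3LYP-D3(BJ)/def2-SVP, ωB97X-D/def2-TZVP//B3LYP-D3(BJ)/def2-SVP moves the barrier, counted from the reactant at its lowest located minimum, by 0.5 kcal/mol, which counts as about the same, both in electronic energy in the gas phase.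

Where does the step lead? The path shows a reaction energy in electronic energy between the minima at the two ends of the path at ωB97M-V/def2-TZVP//B3LYP-D3(BJ)/def2-SVP in the gas phase that comes to 2.3 kcal/mol. The geometry's own method shows a reaction energy in electronic energy between the minima at the two ends of the path at B3LYP-D3(BJ)/def2-SVP in the gas phase that comes to 2.4 kcal/mol. The molecules show a reaction energy in electronic energy between the separate, relaxed molecules of the two sides at ωB97M-V/def2-TZVP//B3LYP-D3(BJ)/def2-SVP in the gas phase that comes to 2.3 kcal/mol. The blind forecast of 3.0 kcal/mol for the reaction energy in electronic energy between the separate, relaxed molecules of the two sides at ωB97M-V/def2-TZVP//B3LYP-D3(BJ)/def2-SVP in the gas phase lies 0.7 kcal/mol over the calculated value and counts as a hit.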